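`CC[N+:9](=[CH2:2])[O-:5].FC(F)(F)[N:7]=[CH2:3]>>CC[N:9]1[CH2:2][N:7](C(F)(F)F)[CH2:3][O:5]1`

`CC[N+:9](=[CH2:2])[O-:5].N#CC[N:7]=[CH2:3]>>CC[N:9]1[CH2:2][N:7](CC#N)[CH2:3][O:5]1`

One class holds both reactions shown: taken from left to right as drawn, either one is a 1,3-dipolar cycloaddition of a nitrone to an imine.

The single change between the two reactions is the group on N7: a trifluoromethyl group in the trifluoromethyl member, a cyanomethyl group in the cyanomethyl member. The left-hand side of each member holds two separate molecules. One is the nitrone, in which N9 carries an ethyl group and a formal positive charge, is double-bonded to C2 and is singly bonded to O5, which carries a formal negative charge. The other is the imine, with a double bond between N7 and C3. The right-hand side of each member holds one neutral molecule, a ring of five atoms running N9, C2, N7, C3, O5 and closing back on N9. Two bonds are new there: C2-N7 and O5-C3. C2-N9 drops to a single bond, and N7-C3 drops to a single bond; the formal charges on N9 and O5 are gone. The varied group stands on N7 on both sides, and N7 is an atom whose bonds change: on the left-hand side it is the imine nitrogen, on the right-hand side the ring atom between C2 and C3. In the trifluoromethyl member the carbon bonded to N7 bears three fluorine atoms. In the cyanomethyl member the carbon bonded to N7 is a methylene, and the cyano group is attached to that methylene.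

Two reaction energies within 1.0 kcal/mol of each other are too close to call; otherwise the more negative one is named as the lower; the same structures, those optimised in the gas phase, are used in both media; a reaction energy is, for both members, the difference between the separate, relaxed molecules of the two sides, left-hand side subtracted from right-hand side; the reaction energies compared are electronic ones, from the single level B3LYP-D3(BJ)/def2-SVP. In the gas phase the reaction energy of the trifluoromethyl member is -27.4 kcal/mol and that of the cyanomethyl member -25.6 kcal/mol; the difference comes to 1.8 kcal/mol, and the lower value belongs to the trifluoromethyl member. The reaction energies in a conductor-like polarizable continuum model of toluene are -24.9 kcal/mol (the trifluoromethyl member) and -23.2 kcal/mol (the cyanomethyl member): the trifluoromethyl member is lower in reaction energy by 1.7 kcal/mol. The difference, the cyanomethyl member's reaction energy less the trifluoromethyl member's, is what a formal exchange would cost or give: the cyanomethyl member's reaction forwards together with the trifluoromethyl member's backwards. The trifluoromethyl member's reaction energy shifts by +2.5 kcal/mol between the gas phase and the conductor-like model of toluene; the cyanomethyl member's shifts by +2.4 kcal/mol; the difference reads +1.8 kcal/mol in the gas phase and +1.7 kcal/mol in the conductor-like model of toluene and so changes by 0.1 kcal/mol. For 30 pairs from 44 reactions of the class, a pair's difference changes by a median of 0.2 kcal/mol, against 2.5 kcal/mol for a reaction energy alone, both as sizes; in eight pairs out of ten the change is 0.3 kcal/mol or less; a lower member is named in the gas phase in 23 pairs; in the conductor-like model of toluene that member stays lower in 21, gives way in none, and the call is too close in 2; that count includes this pair. Looking ahead to the next pair of this class, the difference in the gas phase serves as the estimate in the conductor-like model of toluene, to within 0.3 kcal/mol eight times out of ten; the ranking is kept in 21 of 23 ranked pairs; the 0.2 kcal/mol of a difference compares with 2.5 kcal/mol for a reaction energy on its own: at least double; the counts compare one setting with the other and give no verdict on the continuum model. For this pair the rule is off by 0.1 kcal/mol, a miss within the 0.3 kcal/mol that covers eight pairs in ten; in the gas phase as in the conductor-like model of toluene, the lower reaction energy belongs to the trifluoromethyl member.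

How often such an estimate holds was counted on some computed cases of the class; for further cases it may hold less often.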